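Start with the drawing and with what sits at the reacting atoms: `COC(=O)c1ccc([C:2]2=[C:9](C#N)[C@H:4]3O[C@@H:6]2[CH:5]=[CH:8]3)cc1>>COC(=O)c1ccc([C:2]#[C:9]C#N)cc1.o1[cH:4][cH:8][cH:5][cH:6]1`. As drawn, from left to right, this step is a retro-Diels-Alder loss of an alkyne from a 7-oxanorbornadiene to a furan. C2 and C9 are the two carbons of the substituted double bond of the bicycle. C2 bears a benzene ring, and that ring carries a methyl ester group para to C2. C9 bears a cyano group. Neither carbon has a hydrogen. C4 and C6 are the bridgeheads: each bears one hydrogen, and the bridging oxygen is bonded to both of them. C4 is bonded to C9 and C8, and C6 is bonded to C2 and C5. The carbon with the cyano group therefore stands next to C4, and the carbon with the benzene ring stands next to C6. C5 and C8 make up the other double bond of the bicycle, with one hydrogen on each and no further substituent. The six carbons C2, C9, C4, C8, C5 and C6 form a six-membered ring, and the oxygen bridges it across C4 and C6, which gives two five-membered rings sharing that oxygen.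

Two bonds break: C4-C9 and C6-C2. Nothing new is joined in this step; one molecule comes apart into two. C2-C9 rises to a triple bond, with the benzene ring on C2 and the cyano group on C9. C4-C8 rises to a double bond, C5-C6 rises to a double bond, and C8-C5 drops to a single bond. The oxygen stays bonded to C4 and C6, now in the five-membered furan ring.

Electronic energies in the gas phase, barriers from the reactant at its lowest located minimum; both levels on geometries from B3LYP-D3(BJ)/def2-SVP. Between M06-2X/def2-TZVP and ωB97M-V/def2-TZVP this step's barrier moves by +4.3 kcal/mol: from 35.4 kcal/mol to 39.7 kcal/mol. In its class, 153 steps computed alike, the same change comes to +3.8 kcal/mol in the median and to between +3.4 kcal/mol and +4.3 kcal/mol in eight of ten: this step lies at the upper edge of that span. For a next step of this class computed alike: add the class's median to the barrier at M06-2X/def2-TZVP and allow for 0.5 kcal/mol: so near the sum came to the barrier at ωB97M-V/def2-TZVP in eight of ten or more of these steps. For this step too the sum came within the allowance: 39.2 kcal/mol, 0.5 kcal/mol from its barrier at ωB97M-V/def2-TZVP.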